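I start at the reactant end of the path, with the molecule on the left of this scheme and the same atoms rearranged on the right: `C[C:3](=[O:9])/[CH:8]=[C:1](/c1ccccn1)[CH3:6]>>C/[C:3]([OH:9])=[CH:8]/[C:1](c1ccccn1)=[CH2:6]`

Read the left side the way you read any starting material. C3 is the carbonyl carbon, with O9 on it and a methyl group as its other substituent. C8 is the next carbon along and carries one hydrogen. C1-C8 is the carbon-carbon double bond. C1 carries a pyridine ring and the methyl carbon C6, and H6 is one of the three hydrogens on C6. So the chain to keep in view runs C6, C1, C8, C3, O9, and the hydrogen on one end of that chain has to reach the other end.

Now the right side. C6 has two hydrogens left, O9 has gained one, and C8 still has its own. Nothing is added and nothing leaves: the two sides are isomers, and no reagent is drawn.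

As drawn, from left to right, this step is a [1,5] sigmatropic shift of hydrogen from a methyl group, cis to the carbonyl group, to the oxygen of an enone or enal, giving a dienol.

Two bonds to H6 change as drawn: H6-O9 forms and H6-C6 breaks. The carbon skeleton is redrawn around them. C6-C1 rises to a double bond, C8-C3 rises to a double bond, C1-C8 drops to a single bond, and C3-O9 drops to a single bond. The pyridine ring is drawn alike on both sides.

To follow this along the path, I need the conventions in place. Energies are given in electronic energy at B3LYP-D3(BJ)/def2-SVP in the gas phase, unless something else is named, and a barrier is counted from the minimum at the reactant end of the path. Charges are IAO charges and bond orders are Wiberg bond orders in the IAO basis. The path has a single stage.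

Look at the two bonds to H6, namely H6-C6 and H6-O9: at 26% of the stretch of the path in which the bonds change the electronic energy at B3LYP-D3(BJ)/def2-SVP in the gas phase is 21.5 kcal/mol above the minimum at the reactant end of the path, with H6-O9 at 1.48 Å (bond order 0.18), H6-C6 at 1.18 Å (0.71).

Where does the transition state lie?

42% of the stretch of the path in which the bonds change lies before the transition state. Judged by how far the bond changes have come at the transition state, 54% on average (under 40% early, over 60% late), the transition state is central; the per cent of the stretch says where it lies on the way, which is another measure.

How high is the barrier for a chemist planning to make this dienol?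

The calculation finds a barrier above the minimum at the reactant end of the path, in electronic energy at B3LYP-D3(BJ)/def2-SVP in the gas phase that comes to 28.1 kcal/mol. Beside it stands a barrier above the minimum at the reactant end of the path, in electronic energy at ωB97M-V/def2-TZVP//B3LYP-D3(BJ)/def2-SVP in the gas phase that comes to 30.4 kcal/mol.

Now go back to H6 and its two neighbours, C6 and O9: at 96% of the stretch of the path in which the bonds change the electronic energy at B3LYP-D3(BJ)/def2-SVP in the gas phase is 16.6 kcal/mol above the minimum at the reactant end of the path, with H6-O9 at 0.98 Å (bond order 0.77), H6-C6 at 1.89 Å (0.07).

The path goes on beyond the point at 96% of that stretch: the energy there is still 3.8 kcal/mol above the minimum at the product end of the path. The step as a whole carries a reaction energy of 12.8 kcal/mol between the minima at the two ends of the path, in electronic energy at B3LYP-D3(BJ)/def2-SVP in the gas phase.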